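`CC[C:1](C)=[N+:8]=[N-:4].[CH2:5]=[CH2:3]`

Two bonds have to be made, C1-C5 and N4-C3. Nothing has to be broken outright. Let me set that against the structures.

The one partner is `CC[C:1](C)=[N+:8]=[N-:4]`. C1 carries an ethyl group and a methyl group, and it is double-bonded to N8. N8 bears the formal positive charge, and the terminal N4 bears the negative one. The other partner is `[CH2:5]=[CH2:3]`, two methylene ends and nothing else. The product is `CC[C@:1]1(C)[N:8]=[N:4][CH2:3][CH2:5]1`, and I read it atom by atom. C1 is now bonded to C5, and N4 is bonded to C3. I go round the product ring: C1, N8, N4, C3, C5, and back to C1. That makes five atoms. I keep that count.

What happens to the old bonds? C1-N8 drops to a single bond. C5-C3 drops to a single bond as well. Those I can read straight from the drawings. C1 ends up with four different neighbours, so the product has a stereocentre there.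

Now my questions. How far apart are the reacting atoms at the reactant end of the path? Where on the path does the transition state lie? How high is the barrier? Do the bonds change in one stage or in several? I answer none of them yet. I walk the path.

I need two conventions before any number. On bonding, by bond order is meant the Wiberg bond order in the IAO basis. On energies, energies are given in electronic energy at B3LYP-D3(BJ)/def2-SVP in the gas phase, unless something else is named, and a barrier is counted from the complex of the two partners.

I start at the reactant end and look at the two gaps that have to close, the one at C1 and the one at N4. In the calculation, 4% into the stretch of the path in which the bonds change, the electronic energy at B3LYP-D3(BJ)/def2-SVP in the gas phase stands at 4.8 kcal/mol above the complex of the two partners; C1-C5 is 2.63 Å long (bond order 0.07), N4-C3 is 2.66 Å long (0.07).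

Next I want the top of the path. Where is it? On position, the transition state comes at 38% of the stretch of the path in which the bonds change. At that saddle point the reacting atoms form a ring of five atoms. Is that position early or late? The computed bond changes settle it: judged by how far the bond changes have come, the transition state is early.

How high is the top? The computed climb is a barrier of 11.6 kcal/mol in electronic energy above the complex of the two partners at B3LYP-D3(BJ)/def2-SVP in the gas phase. With the second method on the same geometry, the result is a barrier of 13.4 kcal/mol in electronic energy above the complex of the two partners at ωB97M-V/def2-TZVP//B3LYP-D3(BJ)/def2-SVP in the gas phase.

Now the manner of the change. For the carbon-carbon contact, C1-C5 reaches half of its change at 49% of the stretch of the path in which the bonds change. For the nitrogen-carbon contact, N4-C3 reaches half of its change at 54% of that stretch. As for the whole course, along the path the bonds change in one stage.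

One thing remains, the product end. I look once more at the same two contacts and at the energy there. According to the computed path, 98% into the stretch of the path in which the bonds change, the electronic energy at B3LYP-D3(BJ)/def2-SVP in the gas phase stands at 27.6 kcal/mol below the complex of the two partners; C1-C5 is 1.62 Å long (bond order 0.94), N4-C3 is 1.65 Å long (0.90).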